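Notes to self on the cycloaddition of `C#[N+][NH-]` with `C/C=C/OC`, written so I can rerun it in my head later.

Start with what the drawings show. The three-atom partner is `[CH:2]#[N+:1][NH-:8]`: C2 is a terminal carbon with one hydrogen, drawn with a triple bond to N1, which carries the formal positive charge; N8 is the other terminus, with one hydrogen and the formal negative charge. The alkene partner is `CO/[CH:7]=[CH:3]/C`: C7 bears the methoxy group, C3 bears the methyl group, and the two substituents are drawn trans across the double bond. The product is `CO[C@@H:7]1[CH:2]=[N:1][NH:8][C@H:3]1C`, a five-membered ring in which C7 still carries the methoxy group and C3 still carries the methyl group.

Comparing the two sides gives the bond list. C2-C7 forms, so the carbon terminus meets the methoxy-bearing carbon. N8-C3 forms, so the nitrogen terminus meets the methyl-bearing carbon. C2-N1 goes from the drawn triple bond to a double bond. C7-C3 drops to a single bond. The reacting atoms C2, N1, N8, C3 and C7 form a ring of five atoms at the transition state.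

Questions to carry along the path. Does the path have one stage or several? Where in the bond-changing stretch does the transition state lie? How high is the barrier? Where does each of the two new bonds reach the midpoint of its change?

Two conventions, stated once. On bookkeeping, the charges are IAO charges and the bond orders are of Wiberg's kind, in the IAO basis. On energies, energies are given in electronic energy at B3LYP-D3(BJ)/def2-SVP in the gas phase, unless something else is named, and a barrier is counted from the complex of the two partners.

The stage question is settled directly: the path has a single stage.

Now walk from the reactant end. The thing to look at on the way up is the pair of gaps between the termini of the three-atom partner and the two alkene carbons. In the calculation, at 26% of the stretch of the path in which the bonds change the electronic energy at B3LYP-D3(BJ)/def2-SVP in the gas phase is 14.7 kcal/mol above the complex of the two partners, with C2-C7 at 2.30 Å (bond order 0.22), N8-C3 at 2.49 Å (0.17).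

Next comes the position of the top. On that, the transition state comes at 32% of the stretch of the path in which the bonds change, and judged by how far the bond changes have come, the transition state is early.

The height of the top is a barrier of 15.2 kcal/mol in electronic energy above the complex of the two partners at B3LYP-D3(BJ)/def2-SVP in the gas phase. A single-point energy on the same geometry yields a barrier of 16.7 kcal/mol in electronic energy above the complex of the two partners at ωB97M-V/def2-TZVP//B3LYP-D3(BJ)/def2-SVP in the gas phase.

Past the top, the question is where each new bond passes its midpoint. For the carbon-carbon contact, C2-C7 reaches half of its change at 45% of the stretch of the path in which the bonds change. For the nitrogen-carbon contact, N8-C3 reaches half of its change at 52% of that stretch.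

Last stop is on the product side, where the things to check are again the two new bonds of the ring and the energy relative to the starting complex. The computed path shows that at 77% of the stretch of the path in which the bonds change the electronic energy at B3LYP-D3(BJ)/def2-SVP in the gas phase is 16.3 kcal/mol below the complex of the two partners, with C2-C7 at 1.66 Å (bond order 0.88), N8-C3 at 2.00 Å (0.73).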